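Groups at the reacting atoms, as drawn in `C[CH:7]=O.[H]/N=[C:4](/N)[N:5](C)N>>C[NH:5]N.[H]/N=[C:4](/N)[C:7](C)=O`: the aldehyde carbon C7 bears a methyl group, a doubly bonded oxygen and H7, and C4 of the partner bears an imine nitrogen with its hydrogen, an amino group and N5, which itself bears a methyl group and a second amino group. The steps classed with this one are steps that start from two molecules, taken from a public data set and computed anew; they share one pattern of bonds with it: a carbon-carbon bond forms, a hydrogen-nitrogen bond forms, a carbon-hydrogen bond breaks and a carbon-nitrogen bond breaks. Membership goes by the changing bonds and by which of them share an atom, not by what else the molecules bear; the largest member has 10 non-hydrogen atoms.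

Now the two molecules by name. `C[CH:7]=O` is acetaldehyde, and H7 is the only hydrogen on its carbonyl carbon. `[H]/N=[C:4](/N)[N:5](C)N` is a guanidine: C4 has three nitrogens around it and no bond to any carbon. N5 is one of those three, and it carries no hydrogen as drawn. Neither molecule has a formal charge. In this step C7-H7 breaks and N5-C4 breaks, while C4-C7 forms and N5-H7 forms. Each of these four bonds is one side of a ring of four atoms at the saddle point, made up of C4, C7, H7 and N5. In the products, `C[NH:5]N` is methylhydrazine, where the former H7 now stands on N5 in the place that C4 held. `[H]/N=[C:4](/N)[C:7](C)=O` holds the new C4-C7 bond: C7 is now a ketone carbon, and C4 now bears two nitrogens and one carbon.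

B3LYP-D3(BJ)/def2-SVP for energies, geometries and harmonic frequencies alike, ideal gases at 298.15 K and 1 atm each; in this class two molecules meet at the saddle point, and barriers count from the separated molecules. A free energy of activation holds more than the electronic barrier: the changes in zero-point energy and thermal enthalpy, and the entropy change times minus the temperature. +11.1 kcal/mol: that is the correction of this step, whose barrier is 66.2 kcal/mol in electronic energy and 77.3 kcal/mol in free energy. At the saddle point the two partners travel and tumble as one body; the free motion that is lost shows in the entropy term, +11.8 kcal/mol by itself. Four in five of 130 counted steps of the class show a correction from +8.3 kcal/mol to +11.2 kcal/mol, median +9.7 kcal/mol; this step's correction lies inside that range. For a further step of the class: its electronic barrier plus 9.7 kcal/mol, margin 1.5 kcal/mol: enough in at least four of five counted steps. Tried on this step: 66.2 kcal/mol and 9.7 kcal/mol add up to 75.9 kcal/mol; the calculation gives 77.3 kcal/mol: 1.4 kcal/mol off, inside the margin.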